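The benzene ring of `c1cc[c:4]([N+:6]#[C-:1])c(-c2ncco2)c1` carries the isocyano group at C4, bonded through N6, and the terminal atom of that group is C1, drawn with a formal negative charge against the formal positive charge on N6. The ring carbon next to C4 bears a five-membered oxazole ring, attached through the carbon that lies between its oxygen and its nitrogen. The reaction as drawn is `c1cc[c:4]([N+:6]#[C-:1])c(-c2ncco2)c1>>c1cc[c:4]([C:1]#[N:6])c(-c2ncco2)c1`. The step drawn here, read from left to right, is a rearrangement of an isocyanide to a nitrile. Between the two sides, C4-N6 breaks and C4-C1 forms, whereas the oxazole ring appears unchanged in the drawing.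

The forecaster pictured C1 bridging C4 and N6 at the saddle point. It reasoned that the partial rehybridisation of C4 should add to the cost of this passage. It thought that the ring pi system should help the bridging arrangement, and that the neighbouring oxazole ring should push the barrier up again. The forecaster expected energy to be released overall, because a carbene-like terminal carbon with separated charges would give way to a stronger C4-C1 bond and an ordinary closed-shell nitrile.

Two questions stand open: how high the saddle point lies, and where the nitrile lies relative to the isocyanide. Unless something else is named, an energy here is an electronic energy at ωB97M-V/def2-TZVP on geometries from B3LYP-D3(BJ)/def2-SVP in the gas phase, and a barrier is counted from the reactant at its lowest located minimum. In the calculation, the isocyanide faces a 37.3 kcal/mol barrier in electronic energy above the reactant at its lowest located minimum at ωB97M-V/def2-TZVP//B3LYP-D3(BJ)/def2-SVP in the gas phase. The blind forecast of 36.0 kcal/mol for the barrier in electronic energy above the reactant at its lowest located minimum at ωB97M-V/def2-TZVP//B3LYP-D3(BJ)/def2-SVP in the gas phase was 1.3 kcal/mol too low, which counts as a hit. Across the whole step the calculation finds a reaction energy of -20.1 kcal/mol in electronic energy between the separate, relaxed molecules of the two sides at ωB97M-V/def2-TZVP//B3LYP-D3(BJ)/def2-SVP in the gas phase. The blind forecast of -22.0 kcal/mol for the reaction energy in electronic energy between the separate, relaxed molecules of the two sides at ωB97M-V/def2-TZVP//B3LYP-D3(BJ)/def2-SVP in the gas phase was 1.9 kcal/mol too low, which counts as a hit.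

That barrier is a bare electronic quantity, and the same saddle point can be quoted in other kinds of energy. Zero-point energy is the vibrational energy that a molecule keeps even at absolute zero. With this term included, the step shows a 35.6 kcal/mol barrier in electronic energy with zero-point energy above the reactant at its lowest located minimum at ωB97M-V/def2-TZVP//B3LYP-D3(BJ)/def2-SVP in the gas phase. Enthalpy comes next, with a 35.5 kcal/mol barrier in enthalpy above the reactant at its lowest located minimum at ωB97M-V/def2-TZVP//B3LYP-D3(BJ)/def2-SVP in the gas phase. The first free energy is a 36.1 kcal/mol barrier in free energy (harmonic, 1 atm) above the reactant at its lowest located minimum at ωB97M-V/def2-TZVP//B3LYP-D3(BJ)/def2-SVP in the gas phase. The treatment of the low modes enters with a 35.9 kcal/mol barrier in free energy (low modes after Grimme, 1 atm) above the reactant at its lowest located minimum at ωB97M-V/def2-TZVP//B3LYP-D3(BJ)/def2-SVP in the gas phase. The standard state enters with a 36.1 kcal/mol barrier in free energy (harmonic, 1 M) above the reactant at its lowest located minimum at ωB97M-V/def2-TZVP//B3LYP-D3(BJ)/def2-SVP in the gas phase, and its counterpart is a 35.9 kcal/mol barrier in free energy (low modes after Grimme, 1 M) above the reactant at its lowest located minimum at ωB97M-V/def2-TZVP//B3LYP-D3(BJ)/def2-SVP in the gas phase.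

The geometries can also stay fixed while the electronic method changes. With the saddle point and the minima on both sides kept as optimised at B3LYP-D3(BJ)/def2-SVP, the barrier in electronic energy above the reactant at its lowest located minimum in the gas phase comes to 42.2 kcal/mol at B3LYP-D3(BJ)/def2-SVP, 38.7 kcal/mol at B3LYP/6-31G(d), 39.0 kcal/mol at B3LYP-D3(BJ)/6-31G(d), 39.6 kcal/mol at B3LYP-D3(BJ)/def2-TZVP and 37.3 kcal/mol at ωB97M-V/def2-TZVP. Each of the remaining levels can then be set beside the one that supplied the geometries. Set against B3LYP-D3(BJ)/def2-SVP, B3LYP/6-31G(d)//B3LYP-D3(BJ)/def2-SVP lowers the barrier, counted from the reactant at its lowest located minimum, by 3.6 kcal/mol, both in electronic energy in the gas phase. Set against B3LYP-D3(BJ)/def2-SVP, B3LYP-D3(BJ)/6-31G(d)//B3LYP-D3(BJ)/def2-SVP lowers the barrier, counted from the reactant at its lowest located minimum, by 3.2 kcal/mol, both in electronic energy in the gas phase. Set against B3LYP-D3(BJ)/def2-SVP, B3LYP-D3(BJ)/def2-TZVP//B3LYP-D3(BJ)/def2-SVP lowers the barrier, counted from the reactant at its lowest located minimum, by 2.6 kcal/mol, both in electronic energy in the gas phase.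

The last question is what a surrounding continuum does to the same saddle point. Going from the gas phase to a conductor-like polarizable continuum model of acetonitrile at B3LYP-D3(BJ)/def2-SVP, in electronic energy, moves the barrier, counted from the reactant at its lowest located minimum, by 0.2 kcal/mol, which counts as about the same. Going from the gas phase to the SMD (solvation model based on density) continuum model of acetonitrile at B3LYP-D3(BJ)/def2-SVP, in electronic energy, moves the barrier, counted from the reactant at its lowest located minimum, by 0.4 kcal/mol, which counts as about the same. A second continuum comes next. Going from the gas phase to a conductor-like polarizable continuum model of toluene at B3LYP-D3(BJ)/def2-SVP, in electronic energy, moves the barrier, counted from the reactant at its lowest located minimum, by 0.1 kcal/mol, which counts as about the same. Going from the gas phase to the SMD (solvation model based on density) continuum model of toluene at B3LYP-D3(BJ)/def2-SVP, in electronic energy, moves the barrier, counted from the reactant at its lowest located minimum, by 0.1 kcal/mol, which counts as about the same.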